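Given the step `C[C:9](=[O:6])[O:5][C@@H:7](c1cccc(C#N)c1)[CH3:1]>>C[C:9]([OH:6])=[O:5].N#Cc1cccc([CH:7]=[CH2:1])c1`, the forecaster pictured six atoms moving in one cyclic shift. It pictured O6 taking H1 from C1 with C7-O5 breaking in the same event.

The step drawn here, read from left to right, is an ester pyrolysis (syn elimination of an acid from a carboxylic or carbonic ester).

The structures can be read in plain terms. On the left, C7 bears a hydrogen, the methyl carbon C1, the ester oxygen O5 and an aryl ring with a cyano group in the meta position. O5 is joined to the carbonyl carbon C9, and C9 also carries O6 as its carbonyl oxygen and a methyl group. On the right stand two molecules: a carboxylic acid and an alkene that keeps the aryl ring and its cyano group. As drawn, H1-O6 forms, while H1-C1 and C7-O5 break. In the drawing, C1-C7 rises to a double bond, O5-C9 rises to a double bond and C9-O6 drops to a single bond.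

From these structures the forecaster reasoned that the step was unimolecular and needed no catalyst. The forecaster thought that the barrier would belong to the six-atom rearrangement itself. The forecaster assumed that esters of this sort would need considerable heating. The aryl ring on C7 should stabilise a positive charge developing at C7 as C7-O5 stretches. That should bring the barrier under that of a plain alkyl ester. The forecaster reasoned that the cyano group would withdraw electrons and slightly counteract this help. The meta position should limit its influence. The forecaster concluded that the net effect would be a small increase over the unsubstituted benzylic case. The forecaster judged that a single figure for the barrier would capture all this.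

For the geometry, H1 should be in flight between C1 and O6. H1-C1 should be considerably stretched at the saddle point. H1-O6 should still be long there. The forecaster argued that much of the geometric reorganisation would be over by then. The forecaster judged that the saddle point would stand roughly midway along the path. It concluded that the transition state would be central.

Turning to the calculation, what follows is free energy (harmonic, 1 M) at PBE0-D3(BJ)/def2-TZVP on geometries from B3LYP-D3(BJ)/def2-SVP in the gas phase wherever nothing else is named, with each barrier counted from the reactant at its lowest located minimum. The barrier in free energy (harmonic, 1 M) above the reactant at its lowest located minimum in the gas phase, always with the saddle point and the minima on both sides as optimised at B3LYP-D3(BJ)/def2-SVP, comes to 39.4 kcal/mol at B3LYP-D3(BJ)/def2-SVP, 42.5 kcal/mol at PBE0-D3(BJ)/def2-SVP, 45.7 kcal/mol at ωB97M-V/def2-TZVP, 46.1 kcal/mol at ωB97X-D/def2-SVP and 41.5 kcal/mol at PBE0-D3(BJ)/def2-TZVP. The blind forecast of 41.0 kcal/mol for the barrier in free energy (harmonic, 1 M) above the reactant at its lowest located minimum at PBE0-D3(BJ)/def2-TZVP//B3LYP-D3(BJ)/def2-SVP in the gas phase lies 0.5 kcal/mol under the calculated value and counts as a hit.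

For the overall step the calculation has a reaction energy of 6.5 kcal/mol in free energy (harmonic, 1 M) between the separate, relaxed molecules of the two sides at PBE0-D3(BJ)/def2-TZVP//B3LYP-D3(BJ)/def2-SVP in the gas phase. The medium comes next. Going from the gas phase to the SMD (solvation model based on density) continuum model of toluene at B3LYP-D3(BJ)/def2-SVP, in electronic energy, moves the barrier, counted from the reactant at its lowest located minimum, by 0.2 kcal/mol, which counts as about the same. Going from the gas phase to the SMD (solvation model based on density) continuum model of acetonitrile at B3LYP-D3(BJ)/def2-SVP, in electronic energy, moves the barrier, counted from the reactant at its lowest located minimum, by 0.6 kcal/mol, which counts as about the same. As for the path itself, the path has a single stage.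

The geometry can now be followed bond by bond, beginning on the carbon side of the migrating hydrogen. The path starts with H1-C1 measuring 1.10 Å at the reactant end of the path and reaches H1-C1 measuring 1.27 Å at the transition state. The forecast of 1.35 Å for H1-C1 is 0.08 Å longer than the calculated value and counts as a hit.

On the oxygen side, the path ends with H1-O6 measuring 0.98 Å at the product end of the path, and the optimised saddle point has H1-O6 measuring 1.37 Å at the transition state. The forecast of 1.30 Å for H1-O6 is 0.07 Å shorter than the calculated value and counts as a hit.

The remaining bond on the drawn list joins the ester oxygen to the benzylic carbon, and it goes from C7-O5 measuring 1.45 Å at the reactant end of the path to C7-O5 measuring 2.11 Å at the transition state.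

Bond orders give a second view of the same structure: the charges are IAO charges and the bond orders are of Wiberg's kind, in the IAO basis, at B3LYP-D3(BJ)/def2-SVP. The two bonds to the migrating hydrogen show H1-C1 with a bond order of 0.52 at the transition state and H1-O6 with a bond order of 0.32. The bond order of C7-O5 at the transition state, 0.30, is smaller than that of H1-C1, 0.52. Within the ring, the heavy atoms show C1-C7 with a bond order of 1.31 at the transition state, O5-C9 with a bond order of 1.45 and C9-O6 with a bond order of 1.44.

How far each drawn bond has come can be stated directly. H1-O6 has covered 39% of the way to its product bond order, and H1-C1 has covered 46% of the way to its product bond order. C7-O5 has covered 67% of the way to its product bond order. C7-O5 is further along than H1-O6 at the transition state, and C7-O5 is further along than H1-C1 at the transition state. On average the three forming and breaking bonds stand at 51% of their change in bond order at the transition state. The blind forecast that the transition state would be central holds: the saddle point is central.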